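`C[C@H]1[NH:3][C@H:4]1[C@H]1CO1`

Look at the bonds to be made and broken, N3-H4 and C4-H4, as they stand in this reaction: `C[C@H]1[NH:3][C@H:4]1[C@H]1CO1>>C[C@H]1[NH2+:3][C-:4]1[C@H]1CO1`. The bonds that change in this step: a hydrogen-nitrogen bond forms and a carbon-hydrogen bond breaks; the members of its class, steps that start from one molecule, drawn from two public data sets and recomputed here, share this pattern. In the steps of one class the same bonds change and the same ones share an atom; the members have at most 9 non-hydrogen atoms.

Start with the reactant: what is it? It is a neutral molecule with two three-membered rings, joined by a single carbon-carbon bond. One ring is an aziridine, made of N3, C4 and a third atom, a carbon that carries a methyl group and one hydrogen. The other ring is an oxirane, made of an oxygen, a methylene carbon and a carbon with one hydrogen, and it is this carbon that is bonded to C4. What does N3 carry? Beyond its two ring carbons, it has one hydrogen of its own, which bears no label. And C4? You count four neighbours: N3, the methyl-bearing ring carbon, the oxirane carbon and H4. Where does H4 have to end up? On N3, an atom directly bonded to C4, the carbon that holds H4 in the reactant. What is new in the product? N3 now bears two hydrogens, the former H4 and its own, and a formal positive charge, while C4 bears no hydrogen, has three neighbours and carries a formal negative charge. You find the two charges on adjacent ring atoms.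

In this class one molecule passes through the saddle point; its barriers here are measured from the minimum at the reactant end of the path, at B3LYP-D3(BJ)/def2-SVP, on that level's own geometries and harmonic frequencies, the gas ideal at 1 atm, 298.15 K. The Gibbs free energy of activation is the electronic barrier plus the changes in zero-point energy and thermal enthalpy, plus the entropy term, which is minus the temperature times the change in entropy. -3.4 kcal/mol: that is the correction of this step, whose barrier is 65.3 kcal/mol in electronic energy and 61.9 kcal/mol in free energy. Among 197 steps of this class the correction runs from -4.4 kcal/mol to -3.0 kcal/mol in four cases of five, with -3.7 kcal/mol as its median; the step told here lies inside that range. To estimate a further step of this class, take 3.7 kcal/mol off its electronic barrier and expect to be within 0.7 kcal/mol, as for at least four in five counted steps. 65.3 kcal/mol less 3.7 kcal/mol leaves 61.6 kcal/mol; computed: 61.9 kcal/mol; the gap, 0.3 kcal/mol, lies inside the margin.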